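Notes to self on the elimination `C[O-:5].C[C@H:8]([CH3:9])[Cl:2]>>C[OH:5].C[CH:8]=[CH2:9].[Cl-:2]`. Start with what the drawing shows. The base is `C[O-:5]`: O5 carries the negative charge and one methyl group. The substrate is `C[CH:8]([CH3:9])[Cl:2]`: C8 bears Cl2, one hydrogen, one unlabelled methyl group and the methyl carbon C9. C9 is the neighbour of C8 and holds H9. The products are `CO`, `C=CC` and `[Cl-:2]`, so the negative charge ends on Cl2.

Bookkeeping of the bonds. O5-H9 forms. H9-C9 breaks. C8-Cl2 breaks. C9-C8 rises to a double bond. The transition state has the anti shape.

Questions to carry along the path. Where in the stretch of bond changes does the transition state lie? How high is it? Does the hydrogen leave C9 as it arrives at O5, or is there a gap between the two events? How many stages does the path have?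

Two conventions go down once, ahead of any number. For the energies: what follows is electronic energy at B3LYP-D3(BJ)/ma-def2-SVP (with p functions on hydrogen) in a conductor-like polarizable continuum model of acetonitrile wherever nothing else is named, with each barrier counted from the complex of the two partners; the geometries were optimised in that medium too. For the bonds: the bond orders are of Wiberg's kind, in the IAO basis.

Now the reactant end. The things to look at are the distance from O5 to H9, and the two bonds of the substrate that have to go. 1% into the stretch of the path in which the bonds change, the electronic energy at B3LYP-D3(BJ)/ma-def2-SVP (with p functions on hydrogen) in a conductor-like polarizable continuum model of acetonitrile stands at 1.0 kcal/mol above the complex of the two partners; O5-H9 is 1.89 Å long (bond order 0.08), H9-C9 is 1.12 Å long (0.85), C8-Cl2 is 1.93 Å long (0.84).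

Next, go to the top of the profile and look at the same three contacts again: the oxygen-hydrogen distance, the stretch of the carbon-hydrogen bond, and the carbon-chlorine bond. 37% into that stretch the energy stands at 6.6 kcal/mol; O5-H9 is 1.53 Å long (bond order 0.22), H9-C9 is 1.21 Å long (0.66), C8-Cl2 is 2.29 Å long (0.47). As for the location of the top, the transition state comes at 37% of the stretch of the path in which the bonds change. On its character, judged by how far the bond changes have come, the transition state is early.

Which of the three changes has come how far at that point? For the leaving group against the proton's departure, C8-Cl2 is further along than H9-C9 at the transition state. For the two bonds to H9, H9-C9 and O5-H9 are about equally far along at the transition state.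

The midpoints of the individual changes are worth writing down too. For the leaving group, C8-Cl2 reaches half of its change at 39% of the stretch of the path in which the bonds change. For the new bond to oxygen, O5-H9 reaches half of its change at 46% of that stretch, and for the bond that gives up the hydrogen, H9-C9 reaches half of its change at 46% of that stretch.

How many stages? Here the path has a single stage.

How high is the climb? From the optimised structures comes a barrier of 6.6 kcal/mol in electronic energy above the complex of the two partners at B3LYP-D3(BJ)/ma-def2-SVP (with p functions on hydrogen) in a conductor-like polarizable continuum model of acetonitrile. A second functional on the same geometries yields a barrier of 13.1 kcal/mol in electronic energy above the complex of the two partners at ωB97M-V/def2-TZVP//B3LYP-D3(BJ)/ma-def2-SVP (with p functions on hydrogen) in a conductor-like polarizable continuum model of acetonitrile. Keep both values side by side when coming back to these notes.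

That leaves the question on the hydrogen's transfer from C9 to O5, and the computed path settles it: along the path H9-C9 and O5-H9 change together.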